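Start with what the drawings settle, and ask for nothing more yet. In `CC[C:5]#[N+:3][O-:6]` the carbon C5 carries an ethyl group and is joined to N3, which bears the formal positive charge, and O6 on N3 bears the formal negative one. In `CCO[C:9](C)=[CH2:1]` the carbon C9 carries an ethoxy group and a methyl group, and C1 at the other end of the double bond is a bare methylene.

What has to be decided? Only which end of one molecule meets which end of the other. Two bonds form on each path, and there are two ways to pair the ends. On the path named substituted carbon at carbon, `CC[C:5]#[N+:3][O-:6].CCO[C:9](C)=[CH2:1]>>CCO[C@:9]1(C)[C:5](CC)=[N:3][O:6][CH2:1]1`, C5-C9 and O6-C1 form, and the ring that results is `CCO[C@@]1(C)CON=C1CC`. On the path named substituted carbon at oxygen, `CC[C:5]#[N+:3][O-:6].CCO[C:9](C)=[CH2:1]>>CCO[C@@:9]1(C)[O:6][N:3]=[C:5](CC)[CH2:1]1`, C5-C1 and O6-C9 form, and the ring that results is `CCO[C@:9]1(C)[CH2:1][C:5](CC)=[N:3][O:6]1`. On both paths C9-C1 drops to a single bond, and C5-N3 drops from a triple to a double bond.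

What could be said of the pairing from the structures alone? The forecaster reasoned that the ether oxygen would push electron density onto C1. It reasoned that C5 would be the electron-poor end of the dipole. The forecaster expected that this match would put C5 on C1 and O6 on C9. The forecaster argued that a carbon-carbon bond at C9 would bring the ethyl group on C5 into close contact with both groups there. It thought that the small oxygen end could reach C9 more easily. The forecaster expected that the substituted carbon at oxygen path would have the lower barrier. The forecaster guessed a size for the gap between the two barriers as well.

What follows is electronic energy at ωB97M-V/def2-TZVP on geometries from B3LYP-D3(BJ)/def2-SVP in the gas phase, with each barrier counted from the separated molecules, wherever nothing else is named. The blind forecast that the substituted carbon at oxygen path would have the lower barrier holds: the barrier in electronic energy above the separated molecules at ωB97M-V/def2-TZVP//B3LYP-D3(BJ)/def2-SVP in the gas phase on the substituted carbon at oxygen path, 15.2 kcal/mol, is lower than that on the substituted carbon at carbon path, 21.4 kcal/mol. On the size of the gap, the blind forecast of 4.5 kcal/mol for the gap by which the substituted carbon at oxygen path would lie below the other, both barriers taken in electronic energy above the separated molecules at ωB97M-V/def2-TZVP//B3LYP-D3(BJ)/def2-SVP in the gas phase, came out 1.7 kcal/mol too small, which counts as a hit.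

Two barriers alone leave the structures unseen, so what do the two saddle points look like? The charges are IAO charges and the bond orders are of Wiberg's kind, in the IAO basis, at B3LYP-D3(BJ)/def2-SVP. At the transition state the reacting atoms form a ring of five atoms on each path. The optimised structures have lengths of 2.14 Å for C5-C9 and 2.26 Å for O6-C1 at the transition state of the substituted carbon at carbon path, beside lengths of 2.20 Å for C5-C1 and 2.61 Å for O6-C9 at the transition state of the substituted carbon at oxygen path. Where on the path do these points stand? The transition state is early in both paths.

Now the two barriers can be set against each other directly. In the calculation, the barrier in electronic energy above the separated molecules at ωB97M-V/def2-TZVP//B3LYP-D3(BJ)/def2-SVP in the gas phase of the substituted carbon at oxygen path lies 6.2 kcal/mol below that of the substituted carbon at carbon path. The substituted carbon at oxygen path is favoured over the substituted carbon at carbon path, of the paths computed. And the barriers at the level of the geometries? The barrier in electronic energy above the separated molecules at B3LYP-D3(BJ)/def2-SVP in the gas phase on the substituted carbon at oxygen path, 9.7 kcal/mol, is lower than that on the substituted carbon at carbon path, 15.6 kcal/mol.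

What about the two rings once they are closed? The reaction energy in electronic energy between the separate, relaxed molecules of the two sides at ωB97M-V/def2-TZVP//B3LYP-D3(BJ)/def2-SVP in the gas phase on the substituted carbon at oxygen path, -51.9 kcal/mol, is lower than that on the substituted carbon at carbon path, -42.8 kcal/mol.

What remains is to ask where the two transition states differ in charge. The natural place to begin is C5, the carbon that forms a new bond on each path. The charge on C5 at the transition state of the substituted carbon at carbon path, 0.03 e, and that at the transition state of the substituted carbon at oxygen path, 0.04 e, are about the same. What do the two carbons of the former double bond carry? One path has 0.19 e on C9 at the transition state of the substituted carbon at carbon path and -0.31 e on C1. The other path has -0.36 e on C1 at the transition state of the substituted carbon at oxygen path and 0.25 e on C9. The atom still to examine is O6. The charge on O6 at the transition state of the substituted carbon at carbon path, -0.33 e, is more positive than that at the transition state of the substituted carbon at oxygen path, -0.41 e.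

Does the charge on O6 at the transition state go along with the barrier here?

In this pair the lower barrier in electronic energy above the separated molecules at ωB97M-V/def2-TZVP//B3LYP-D3(BJ)/def2-SVP in the gas phase goes with the more negative charge on O6 at the transition state.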